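`CCO[C@H:7]1[CH2:8][CH:1]=[N:4]1>>CCO/[CH:7]=[N:4]/[CH:1]=[CH2:8]`

`Fc1ccc([C@@H:7]2[CH2:8][CH:1]=[N:4]2)cc1>>Fc1ccc(/[CH:7]=[N:4]/[CH:1]=[CH2:8])cc1`

Each of the two reactions drawn here, read from left to right, is a four-electron ring opening of a 1-azetine.

Both reactions use the same four ring atoms. In the ethoxy member and in the 4-fluorophenyl member alike, the starting molecule is a four-membered ring of three carbons and one nitrogen, joined in the order C7, C8, C1, N4. C1 and N4 carry the ring's double bond, C8 is a methylene carbon, and C7 is a saturated carbon holding one hydrogen and the group. The bond that breaks is C8-C7, and that opens the ring; no bond forms between atoms that were apart. C8-C1 rises to a double bond, N4-C7 rises to a double bond, and C1-N4 drops to a single bond. The one change between the two reactions is the group on C7, one end of the breaking bond. In the ethoxy member, an oxygen bearing an ethyl chain is attached to C7; in the 4-fluorophenyl member, a benzene ring with fluorine at the opposite ring position is attached to C7 through a ring carbon. Each product is an open chain, with C8, C1, N4 and C7 in a row, a methylene end at C8 and the group on C7.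

A barrier means, for both members, the height above the reactant at its lowest located minimum; electronic energy and the gas phase apply to every barrier here; at 1.0 kcal/mol or less a gap counts as too close to call; no structure is optimised anew for either level: the geometries are those of B3LYP-D3(BJ)/def2-SVP. At B3LYP/def2-SVP, the ethoxy member has a barrier of 21.6 kcal/mol and the 4-fluorophenyl member one of 25.3 kcal/mol; the gap is 3.7 kcal/mol, and the lower barrier is the ethoxy member's. For the ethoxy member the barrier at B3LYP-D3(BJ)/def2-SVP is 20.8 kcal/mol, for the 4-fluorophenyl member it is 25.5 kcal/mol: the two lie 4.7 kcal/mol apart, and the ethoxy member has the lower barrier. The barriers move by -0.8 kcal/mol for the ethoxy member and by +0.2 kcal/mol for the 4-fluorophenyl member between B3LYP/def2-SVP and B3LYP-D3(BJ)/def2-SVP; the gap, the 4-fluorophenyl member's barrier less the ethoxy member's, goes from +3.7 kcal/mol to +4.7 kcal/mol: a move of 1.0 kcal/mol. Over 399 counted pairs, made of 336 reactions of this class, a gap moves by 0.2 kcal/mol in the median where a barrier moves by 0.3 kcal/mol (sizes alone), and by 0.8 kcal/mol or less in eight pairs of ten; 266 of the pairs have a gap that is called at B3LYP/def2-SVP: at B3LYP-D3(BJ)/def2-SVP the order is kept in 254 of these, turned round in none and too close to call in 12; this pair is among those counted. Where a further pair of the class comes in, take the gap at B3LYP/def2-SVP as the estimate of the gap at B3LYP-D3(BJ)/def2-SVP, usually to within 0.8 kcal/mol; against a gap's 0.2 kcal/mol, a barrier's own median move is 0.3 kcal/mol: more, but not twice as much; none of these numbers says how accurate either level is. Worked on this pair: a move of 1.0 kcal/mol, beyond the allowance of 0.8 kcal/mol; the ethoxy member has the lower barrier at B3LYP/def2-SVP and at B3LYP-D3(BJ)/def2-SVP alike: the order holds.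

How often such an estimate holds was counted on some computed cases of the class; for further cases it may hold less often.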